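In the bicyclic lactone `O=[C:9]1[C@H:7]2[CH:5]=[C:3](C(F)(F)F)[C@@H:2]([O:6]1)[C:11](c1ccco1)=[CH:10]2`, the 2-furyl member of the series, a trifluoromethyl group stands on C3 and the 2-furyl group stands on C11. Both of these carbons are bonded to the bridgehead C2, which also carries the ring oxygen O6 and one hydrogen. The second bridgehead, C7, carries the carbonyl carbon C9, one hydrogen and the two alkene carbons C5 and C10. Three bridges of two atoms each join C2 to C7: C3 and C5, C11 and C10, O6 and C9. Every ring of this skeleton has six atoms: the carbon ring through C3, C5, C10 and C11, and the two rings that run through O6 and C9.

What happens to the skeleton is drawn as `O=[C:9]1[C@H:7]2[CH:5]=[C:3](C(F)(F)F)[C@@H:2]([O:6]1)[C:11](c1ccco1)=[CH:10]2>>O=[C:9]=[O:6].FC(F)(F)[c:3]1[cH:5][cH:7][cH:10][c:11](-c2ccco2)[cH:2]1`. C7-C9 and C2-O6 break, and no bond between separate atoms forms. O6-C9 gains double-bond character, and O6 and C9 leave as carbon dioxide, `O=C=O`. The six carbons that stay behind make up the benzene ring of `FC(F)(F)[c:3]1[cH:5][cH:7][cH:10][c:11](-c2ccco2)[cH:2]1`: C5-C3 and C10-C11, drawn as double bonds in the reactant, end up as bonds of that ring, next to C7-C5, C7-C10, C3-C2 and C2-C11. The group on C11 and the trifluoromethyl group stay on their carbons, with C2 between them in the ring.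

All five members share this skeleton and these bond changes; the one thing that varies is the group on C11. That carbon is a direct neighbour of C2, one end of the breaking C2-O6 bond, and it is joined through C10 to C7, one end of the breaking C7-C9 bond. Three members attach a ring carbon to C11. In the 2-furyl group the ring has five atoms, with oxygen next to the attachment carbon. In the 2-pyridyl member, `O=C1O[C@H]2C(c3ccccn3)=C[C@@H]1C=C2C(F)(F)F`, the ring has six atoms, with nitrogen next to the attachment carbon. In the 4-nitrophenyl member, `O=C1O[C@H]2C(c3ccc([N+](=O)[O-])cc3)=C[C@@H]1C=C2C(F)(F)F`, a benzene ring carries the nitro group opposite the attachment carbon. The difluoromethyl member, `O=C1O[C@H]2C(C(F)F)=C[C@@H]1C=C2C(F)(F)F`, attaches an open-chain carbon bearing two fluorines and one hydrogen. The methylthio member, `CSC1=C[C@@H]2C=C(C(F)(F)F)[C@H]1OC2=O`, attaches a sulfur, which bears a methyl group.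

Three questions stand open. How high is the barrier on this path, and how much does it differ among the five groups? Does the energy of the whole reaction differ from member to member, and in what order? What does the saddle point itself look like in each member?

For the energies that follow, barriers are counted from the minimum at the reactant end of the path; unless something else is named they are given in electronic energy, in the gas phase, at ωB97M-V/def2-TZVP//B3LYP-D3(BJ)/def2-SVP. The barriers come out as follows: in rising order of the barrier in electronic energy above the minimum at the reactant end of the path at ωB97M-V/def2-TZVP//B3LYP-D3(BJ)/def2-SVP in the gas phase: the 2-pyridyl member, 20.1 kcal/mol, and the difluoromethyl member, 20.1 kcal/mol, and the methylthio member, 20.5 kcal/mol, and the 2-furyl member, 20.8 kcal/mol, and the 4-nitrophenyl member, 20.8 kcal/mol, about the same. The calculation places a range of 0.7 kcal/mol between the lowest and the highest value of the barrier in electronic energy above the minimum at the reactant end of the path at ωB97M-V/def2-TZVP//B3LYP-D3(BJ)/def2-SVP in the gas phase in the series.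

The next quantity is the energy of the whole reaction, from the lactone to carbon dioxide and the substituted benzene. In rising order of the reaction energy in electronic energy between the minima at the two ends of the path at ωB97M-V/def2-TZVP//B3LYP-D3(BJ)/def2-SVP in the gas phase: the methylthio member, -48.3 kcal/mol, and the 2-pyridyl member, -47.8 kcal/mol, and the difluoromethyl member, -47.8 kcal/mol, and the 2-furyl member, -47.5 kcal/mol, and the 4-nitrophenyl member, -47.5 kcal/mol, about the same.

Now the saddle point. The bond orders are of Wiberg's kind, in the IAO basis, at B3LYP-D3(BJ)/def2-SVP. Where on the path does this point lie? The transition state is central in all five members. How evenly do the two breaking bonds change on the way there? The three members with a ring on C11 have a synchronicity of 0.81 at the transition state of the 2-furyl member, a synchronicity of 0.81 at the transition state of the 4-nitrophenyl member and a synchronicity of 0.80 at the transition state of the 2-pyridyl member. The remaining two have a synchronicity of 0.80 at the transition state of the difluoromethyl member and a synchronicity of 0.80 at the transition state of the methylthio member.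

What remains is the geometry and the progress of each breaking bond. For the difluoromethyl member the optimised structure has lengths of 1.79 Å for C7-C9 and 1.89 Å for C2-O6 at the transition state of the difluoromethyl member. At the transition state of the difluoromethyl member, C2-O6 is further along than C7-C9, and the two breaking bonds have made 40% of their change in bond order on average at the transition state of the difluoromethyl member. The methylthio member has lengths of 1.78 Å for C7-C9 and 1.91 Å for C2-O6 at the transition state of the methylthio member. At the transition state of the methylthio member, C7-C9 is less advanced than C2-O6, and the two breaking bonds have made 41% of their change in bond order on average at the transition state of the methylthio member. The three members with a ring on C11 have lengths of 1.79 Å for C7-C9 and 1.90 Å for C2-O6 at the transition state of the 2-furyl member, lengths of 1.79 Å for C7-C9 and 1.90 Å for C2-O6 at the transition state of the 4-nitrophenyl member and lengths of 1.78 Å for C7-C9 and 1.90 Å for C2-O6 at the transition state of the 2-pyridyl member. In these three, the two breaking bonds have made 41% of their change in bond order on average at the transition state of the 2-furyl member, the two breaking bonds have made 41% of their change in bond order on average at the transition state of the 4-nitrophenyl member, and the two breaking bonds have made 40% of their change in bond order on average at the transition state of the 2-pyridyl member.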